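What actually changes in this step, atom by atom, and what number goes with it?

In `C[B:1](C)[CH2:6][C:3](c1cccc(C#N)c1)=[O:7]>>C[B:1](C)[O:7][C:3](c1cccc(C#N)c1)=[CH2:6]`, B1 carries two methyl groups beside C6, and the carbonyl carbon C3 carries a benzene ring with a cyano group meta to C3.

As drawn, from left to right, this step is a 1,3-shift of boron from carbon to oxygen in an alpha-boryl ketone.

The molecule on the left is a ketone whose carbonyl oxygen O7 is bonded to C3 and to nothing else. Its C6 is a methylene carbon lying between B1 and C3, and all three neighbours of B1 are carbons. The molecule on the right is a boron enolate. There, O7 is the bridging atom between C3 and B1, and the three neighbours of B1 are two methyl carbons and one oxygen. C6 has become a terminal methylene carbon, bearing two hydrogens and bound to C3 alone among the heavy atoms. On the product side, B1-O7 is the new bond, and B1-C6 is gone. C6-C3 rises to a double bond. C3-O7 drops to a single bond. Neither molecule carries a formal charge on any atom.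

Electronic energies in the gas phase are used throughout; only the level of the energy changes: the geometries are those of B3LYP-D3(BJ)/def2-SVP; reaction energies are differences between the reactant and the product, each at its lowest located minimum.

This step's reaction energy reads -18.7 kcal/mol at M06-2X/def2-TZVP and -15.9 kcal/mol at ωB97M-V/def2-TZVP, a shift of +2.8 kcal/mol.

Within the class, over 68 counted steps, the median shift is +2.8 kcal/mol, with eight of ten between +2.5 kcal/mol and +3.6 kcal/mol; this step is among those counted and lies inside that span.

For a further step in this class, its reaction energy at M06-2X/def2-TZVP plus 2.8 kcal/mol stands for the one at ωB97M-V/def2-TZVP, with a margin of 0.8 kcal/mol (how far the span above reaches from its median); such a margin covers the move from one level to the other and says nothing of the error left at the second.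

Worked on this step, -18.7 kcal/mol plus 2.8 kcal/mol makes -15.9 kcal/mol: the value at ωB97M-V/def2-TZVP, to the tenth.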